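Look for the bonds to be made and broken in this scheme: `[CH:4]#[N+:1][S-:2].CC(C)[C:3]1=[CH:9]CCC1>>CC(C)[C@@:3]12CCC[C@@H:9]1[S:2][N:1]=[CH:4]2`. The step drawn here, read from left to right, is a 1,3-dipolar cycloaddition of a nitrile sulfide to an alkene.

What are the two molecules? The nitrile sulfide `[CH:4]#[N+:1][S-:2]` is a chain of three heavy atoms, C4, N1 and S2. C4 carries one hydrogen and a triple bond to N1. N1 carries the formal positive charge, and S2 carries the formal negative charge. The alkene `CC(C)[C:3]1=[CH:9]CCC1` is a cyclopentene, a five-membered carbon ring whose one double bond joins C3 and C9.

What sits at the reacting atoms? C3 bears the isopropyl group and a ring methylene, and it has no hydrogen. C9 bears one hydrogen and the other ring methylene. The two alkene carbons therefore carry different groups, and the labels tell you which end of the nitrile sulfide meets which.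

Which bonds change? Two bonds form: C4-C3 joins the carbon end of the nitrile sulfide to the alkene carbon with the isopropyl group, and S2-C9 joins the sulfur end to the alkene carbon with the hydrogen. Two further bonds change their order. C3-C9 drops to a single bond, and C4-N1 is a triple bond on the left of the scheme and a double bond on the right. Nothing on the list of changes breaks outright.

What is new in the product, `CC(C)[C@:3]12[CH:4]=[N:1][S:2][C@H:9]1CCC2`? A second five-membered ring, made of C3, C4, N1, S2 and C9, is fused to the carbon ring along C3-C9. C3 now bears C4 beside its isopropyl group, C9 bears S2 beside its hydrogen, and the formal charges on N1 and S2 are gone.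

B3LYP-D3(BJ)/def2-SVP, gas phase, for energies, geometries and harmonic frequencies alike; in this class two molecules meet at the saddle point, and both barriers count from the separated molecules. The energy that vibrations keep at absolute zero, the zero-point energy, differs between starting point and saddle point: that difference is added. In electronic energy 4.1 kcal/mol, with zero-point energy 5.4 kcal/mol: this reaction's correction comes to +1.3 kcal/mol. In the 491 reactions counted for this class the median correction is +1.0 kcal/mol, four in five from +0.7 kcal/mol to +1.3 kcal/mol. A margin of 0.3 kcal/mol around the electronic barrier plus 1.0 kcal/mol took in at least four in five of these reactions: keep it for a further reaction. For this reaction the sum is 5.1 kcal/mol, the computed barrier 5.4 kcal/mol: a gap of 0.3 kcal/mol, inside the margin.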